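Here is the problem as it is set. Take the step `C=C([CH:7](N)[OH:6])[C:9](O)=[O:3]>>C=C([C:7](N)=[O:6])[CH:9](O)[OH:3]`. What follows is electronic energy at B3LYP-D3/TZVP in the gas phase wherever nothing else is named, with each barrier counted from the reactant as the data set optimised it on its own. The energies are the RGD1 data set's own, at B3LYP-D3/TZVP; the set assigned the saddle point to this reaction with a trained classifier and reports no path followed from it at a DFT level; bond orders and charges are ours, at B3LYP-D3(BJ)/def2-SVP on the data set's geometries. The data set lists this step in the opposite direction: the side told here as the reactant is the one that it lists as the product, and the barrier told here is counted from the data set's own energies of the saddle point and of that side. You are asked how high the barrier is and where the transition state stands between the two sides.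

Begin with the structures. What do you see in the reactant? One carbon of the alkene carries two groups. The one is C7, which bears an amino group, the hydrogen H7 and the hydroxyl group made of O6 and H6. The other is C9, the carbon of a carboxylic acid group, with O3 as its doubly bonded oxygen. Now look at the product. C7 has become an amide carbon, and C9 carries the former H7 and two hydroxyl groups. Which bonds must change? C7-H7 breaks and C9-H7 forms. O6-H6 breaks and O3-H6 forms. C7-O6 rises to a double bond, and C9-O3 drops to a single bond. Two hydrogens change places, one between the carbons and one between the oxygens, and the reacting atoms form a ring of six at the transition state.

What would you say from the structures alone? A forecaster who saw no number reasoned that H7 leaves C7 as a hydride while H6 goes as a proton from O6 to O3. It reasoned that the amino group on C7 should help the hydride to leave, and that the proton arriving at O3 should make C9 readier to take it up. The forecaster pictured the hydride as bridging C7 and C9 in a tight, bent arrangement of four atoms, and it thought that this and the lost conjugation of the acid group would keep the barrier up. The forecaster judged the reaction energy to be close to zero, so that it would give the barrier no help. For the geometry it expected H7 to sit about evenly between its two carbons, and it expected O6-H6 to be stretched by a small amount.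

Now the energies. How high is the climb? The calculation gives a 59.5 kcal/mol barrier in electronic energy at B3LYP-D3/TZVP in the gas phase (above the reactant as the data set optimised it on its own). On the barrier: the blind forecast of 42.0 kcal/mol for the barrier in electronic energy at B3LYP-D3/TZVP in the gas phase (above the reactant as the data set optimised it on its own) came out 17.5 kcal/mol too low. Between the two sides the calculation gives a -3.5 kcal/mol reaction energy in electronic energy at B3LYP-D3/TZVP in the gas phase (between the molecules of the two sides, each as the data set optimised it on its own). For the way back it gives a reverse barrier in electronic energy at B3LYP-D3/TZVP in the gas phase (above the product as the data set optimised it on its own) that comes to 63.0 kcal/mol.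

Next, the geometry of the saddle point. Where do the two hydrogens sit? The calculation puts C7-H7 at 1.79 Å and O6-H6 at 1.03 Å and C9-H7 at 1.60 Å and O3-H6 at 1.57 Å at the transition state. On the breaking bond at carbon: the forecast of 1.36 Å for C7-H7 came out 0.43 Å too short. On the breaking bond at oxygen: the forecast of 1.15 Å for O6-H6 came out 0.12 Å too long, which counts as a hit.

How far has each bond changed? You need a measure for that: bond orders are Wiberg bond orders in the IAO basis and charges are IAO charges, at B3LYP-D3(BJ)/def2-SVP on the data set's geometries. For the bonds of H7, C7-H7 has made 72% of its change in bond order at the transition state, and C9-H7 has made 39% of its change in bond order. For the bonds of H6, O6-H6 has made 21% of its change in bond order, and O3-H6 has made 19% of its change in bond order. What charge does H7 carry there? The calculation finds -0.14 e on H7 and 0.35 e on H6. Over all four bonds, the four forming and breaking bonds have made 38% of their change in bond order on average. That brings you to the second thing asked: this is an early transition state.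

In short: a barrier of 59.5 kcal/mol in electronic energy at B3LYP-D3/TZVP in the gas phase (above the reactant as the data set optimised it on its own); an early transition state.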